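I begin with the drawing, and I take it atom by atom. The step is `O=c1o[cH:9][cH:8][cH:2][cH:5]1.N#Cc1cccc([CH:6]=[CH2:7])c1>>N#Cc1cccc([C@H:6]2[C@H:9]3OC(=O)[C@H:5]([CH:2]=[CH:8]3)[CH2:7]2)c1`. The ring of `O=c1o[cH:9][cH:8][cH:2][cH:5]1` has six atoms: five carbons and one oxygen. C9 is bonded to the ring oxygen. The carbonyl carbon sits between that oxygen and C5. So the ester group links C9 and C5. C8 and C2 stand on the other side of the ring, each with one hydrogen. The partner is `N#Cc1cccc([CH:6]=[CH2:7])c1`. C6 carries the benzene ring, and that ring has the cyano group in the meta position. C7 is the methylene end. As drawn, from left to right, this step is a Diels-Alder reaction of a 2-pyrone with an alkene.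

Now I fix the bookkeeping. Two bonds form, C5-C7 and C9-C6. So the methylene end joins the carbon on the carbonyl side, and the carbon with the benzene ring joins the carbon on the ring-oxygen side. C2-C8 rises to a double bond. C5-C2 drops to a single bond. C8-C9 drops to a single bond. C7-C6 drops to a single bond. The ester group stays in `N#Cc1cccc([C@@H:6]2[CH2:7][C@H:5]3[CH:2]=[CH:8][C@@H:9]2OC3=O)c1`, as a bridge between C9 and C5. That settles the drawing. What stays open is how the energy runs along the path and where the top lies.

I fix my terms now. What follows is electronic energy at B3LYP-D3(BJ)/def2-SVP in the gas phase wherever nothing else is named, with each barrier counted from the complex of the two partners. The bond orders are of Wiberg's kind, in the IAO basis.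

I look at the pair C5-C7 and C9-C6 along the path. At 24% of the stretch of the path in which the bonds change the electronic energy at B3LYP-D3(BJ)/def2-SVP in the gas phase is 16.8 kcal/mol above the complex of the two partners, with C5-C7 at 2.40 Å (bond order 0.15), C9-C6 at 2.50 Å (0.12).

How high is the barrier? The path has a barrier in electronic energy above the complex of the two partners at B3LYP-D3(BJ)/def2-SVP in the gas phase that comes to 23.1 kcal/mol. Beside it stands a barrier in electronic energy above the complex of the two partners at ωB97M-V/def2-TZVP//B3LYP-D3(BJ)/def2-SVP in the gas phase that comes to 25.6 kcal/mol.

Where does the transition state lie? The transition state comes at 49% of the stretch of the path in which the bonds change. How far have the bond changes come there? Judged by how far the bond changes have come at the transition state, 41% on average (under 40% early, over 60% late), the transition state is central; the per cent of the stretch says where it lies on the way, which is another measure. I take that and go on. Along the path the bonds change in one stage.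

I check C5-C7 and C9-C6 once more on the product side. At 99% of the stretch of the path in which the bonds change the electronic energy at B3LYP-D3(BJ)/def2-SVP in the gas phase is 8.6 kcal/mol below the complex of the two partners, with C5-C7 at 1.64 Å (bond order 0.92), C9-C6 at 1.70 Å (0.89). The point at 99% of that stretch is not the path's end: its energy stands 6.5 kcal/mol above the minimum at the product end of the path. The whole step has a -15.1 kcal/mol reaction energy in electronic energy between the minima at the two ends of the path at B3LYP-D3(BJ)/def2-SVP in the gas phase. With the geometries unchanged, a better level, ωB97M-V/def2-TZVP, gives this step a reaction energy of -22.5 kcal/mol.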